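Let us stand at the board with what the forecaster could see: the structures, the bonds that change, the level and the medium. What it could not see is any number from the calculation. We write the step as drawn: `CCC(=O)[C:6]#[N+:2][S-:1].CS[CH:4]=[CH2:7]>>CCC(=O)[C:6]1=[N:2][S:1][C@H:4](SC)[CH2:7]1`.

As drawn, from left to right, this step is a 1,3-dipolar cycloaddition of a nitrile sulfide to an alkene.

Partner A is `CCC(=O)[C:6]#[N+:2][S-:1]`, which bears S1, N2 and C6, and partner B is `[CH2:7]=[CH:4]SC`, which bears C4 and C7.

Reading the drawing, C6 bears the ketone carbonyl group, C4 bears the methylthio group, and C7 is the methylene end. Two bonds form, C6-C7 and S1-C4. C7-C4 drops to a single bond, and C6-N2 drops from a triple to a double bond. The drawn product carries a five-membered ring.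

Now the forecaster's reasoning. The forecaster judged this dipole to be high in energy and weakly bound, so the step should run strongly downhill. The forecaster argued that a reactive dipole and a good orbital match should keep the barrier low. The forecaster reasoned that the acyl group should lower the empty orbital of the dipole and make C6 electrophilic. The methylthio group was thought to raise the filled orbital of the alkene and to put the largest coefficient on C7. The forecaster concluded that C6-C7 should be well advanced at the transition state. S1-C4 would stay a long contact, since a large soft sulfur atom should bond at long range. The forecaster inferred that a strongly downhill step should place the transition state early.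

We turn to the calculation, which locates the transition state with a single imaginary frequency of 224i cm-1. How long are the two contacts? The carbon end of the new ring shows C6-C7 measuring 2.23 Å at the transition state; the forecast of 2.20 Å for C6-C7 is 0.03 Å shorter than the calculated value and counts as a hit. At the sulfur end we have S1-C4 measuring 3.31 Å. The forecast of 2.70 Å for S1-C4 is 0.61 Å shorter than the calculated value. For scale, the finished ring has C6-C7 measuring 1.51 Å at the product end of the path and S1-C4 measuring 1.87 Å.

The next numbers need a convention: bond orders are Wiberg bond orders in the IAO basis and charges are IAO charges, at B3LYP-D3(BJ)/def2-SVP. How far have the bonds come? The two new bonds show a bond order of 0.25 for C6-C7 at the transition state and a bond order of 0.11 for S1-C4. The multiple bonds of the partners stand at a bond order of 2.14 for C6-N2 and a bond order of 1.67 for C7-C4. C6-C7 stands at 25% of its change in bond order, and S1-C4 stands at 12% of its change in bond order. The two forming bonds have made 18% of their change in bond order on average. On the position of the transition state along the reaction coordinate, the blind forecast that the transition state would be early holds: the transition state is early.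

Next come the frontier orbitals of the two partners. The gap from the HOMO of partner B to the LUMO of partner A at B3LYP-D3(BJ)/def2-SVP, 3.1 eV, is smaller than the gap from the HOMO of partner A to the LUMO of partner B at B3LYP-D3(BJ)/def2-SVP, 6.6 eV. On charge, partner A has taken up 0.12 e of charge at the transition state, and partner B has given up 0.12 e of charge at the transition state.

That leaves the energies, and we fix their convention on the board. Energies are given in electronic energy at ωB97M-V/def2-TZVP//B3LYP-D3(BJ)/def2-SVP in the gas phase, unless something else is named, and a barrier is counted from the separated molecules. Comparing the two sides of the step, the calculation gives a -59.4 kcal/mol reaction energy in electronic energy between the separate, relaxed molecules of the two sides at ωB97M-V/def2-TZVP//B3LYP-D3(BJ)/def2-SVP in the gas phase. On the cost of reshaping the molecules, we write down 9.1 kcal/mol of electronic energy to distort partner A into its transition-state shape at B3LYP-D3(BJ)/def2-SVP in the gas phase. Beside it goes 1.9 kcal/mol of electronic energy to distort partner B into its transition-state shape at B3LYP-D3(BJ)/def2-SVP in the gas phase. Against that cost stands an electronic interaction energy of -14.2 kcal/mol between the two distorted partners at the transition state at B3LYP-D3(BJ)/def2-SVP in the gas phase. Now the climb itself: in the calculation the step has a barrier of 2.8 kcal/mol in electronic energy above the separated molecules at ωB97M-V/def2-TZVP//B3LYP-D3(BJ)/def2-SVP in the gas phase. The blind forecast of 9.5 kcal/mol for the barrier in electronic energy above the separated molecules at ωB97M-V/def2-TZVP//B3LYP-D3(BJ)/def2-SVP in the gas phase lies 6.7 kcal/mol over the calculated value.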